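Student: The same diene and the same alkene can join in four ways here. What separates the four paths, and how high is each barrier?

Tutor: Begin with what the four paths share. The diene is `Br/[CH:9]=[CH:5]/[CH:2]=[CH2:6]`, with bromine on C9 and a methylene end at C6. The alkene is `N#C/[CH:1]=[CH:4]/Cl`, with the cyano group on C1 and chlorine on C4. In every path the two ends of the diene, C6 and C9, each bond to one carbon of the alkene, and the reacting atoms form a ring of six atoms at the transition state. In the drawn product C2-C5 rises to a double bond, while C6-C2, C5-C9 and the alkene bond between C1 and C4 each drop to a single bond.

The fork lies in which end meets which carbon. On the two ortho paths C6-C4 forms and C9-C1 forms, which places the carbon bearing bromine next to the carbon bearing the cyano group. On the two meta paths C6-C1 forms and C9-C4 forms, and bromine then stands next to chlorine. Each pairing comes in an endo and an exo version, giving for example `N#C[C@@H]1[C@H](Br)C=CC[C@H]1Cl` on the endo ortho path and `N#C[C@@H]1CC=C[C@@H](Br)[C@H]1Cl` on the exo meta path. Three questions are open. How evenly do the two new bonds close in each transition state? How far along the way does each transition state lie? How high are the four barriers?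

Take the lengths path by path. In the optimised saddle point, C9-C1 at the transition state of the endo ortho path, 2.33 Å, is longer than C6-C4, 2.16 Å. Turning to the endo meta path, C6-C1 at the transition state of the endo meta path, 2.22 Å, and C9-C4, 2.25 Å, are about the same. For its exo partner, C6-C1 at the transition state of the exo meta path, 2.30 Å, is longer than C9-C4, 2.18 Å. Finally, C6-C4 at the transition state of the exo ortho path, 2.10 Å, is shorter than C9-C1, 2.42 Å.

Lengths are one measure, and bond orders are another. A word on the measure: bond orders are Wiberg bond orders in the IAO basis, at B3LYP-D3(BJ)/def2-SVP. By that measure, at the transition state of the endo meta path, C6-C1 and C9-C4 are about equally far along, and the same saddle point has a synchronicity of 0.99 at the transition state of the endo meta path. Likewise at the transition state of the exo meta path, C9-C4 and C6-C1 are about equally far along, with a synchronicity of 0.94 at the transition state of the exo meta path. The endo ortho path shows a synchronicity of 0.85 at the transition state of the endo ortho path, and the exo ortho path shows a synchronicity of 0.79 at the transition state of the exo ortho path.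

How far have the new bonds come overall? In the calculation, on average the two forming bonds stand at 35% of their change in bond order at the transition state of the endo ortho path. For the exo meta path, on average the two forming bonds stand at 36% of their change in bond order at the transition state of the exo meta path. On the position along the way, the transition state is early in all four paths.

Now the energies, and with them the convention: what follows is electronic energy at ωB97M-V/def2-TZVP on geometries from B3LYP-D3(BJ)/def2-SVP in the gas phase wherever nothing else is named, with each barrier counted from the separated molecules. The four barriers come out as follows, in rising order of the barrier in electronic energy above the separated molecules at ωB97M-V/def2-TZVP//B3LYP-D3(BJ)/def2-SVP in the gas phase: the exo meta path, 20.0 kcal/mol, and the exo ortho path, 20.1 kcal/mol, and the endo meta path, 20.3 kcal/mol, and the endo ortho path, 20.3 kcal/mol, about the same. The series spans a range of 0.3 kcal/mol between the lowest and the highest value of the barrier in electronic energy above the separated molecules at ωB97M-V/def2-TZVP//B3LYP-D3(BJ)/def2-SVP in the gas phase in the series. What about the product side? The computed values run in rising order of the reaction energy in electronic energy between the separate, relaxed molecules of the two sides at ωB97M-V/def2-TZVP//B3LYP-D3(BJ)/def2-SVP in the gas phase: the exo meta path, -47.8 kcal/mol, and the endo ortho path, -47.7 kcal/mol, and the exo ortho path, -47.5 kcal/mol, and the endo meta path, -47.3 kcal/mol, about the same.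

That leaves your question about the verdict, which turns on two of the exo paths. Between them, the barrier in electronic energy above the separated molecules at ωB97M-V/def2-TZVP//B3LYP-D3(BJ)/def2-SVP in the gas phase of the exo meta path and that of the exo ortho path lie 0.1 kcal/mol apart, which counts as about the same. On these barriers, the exo meta path and the exo ortho path lie too close to name a winner.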